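`C1c2cnccc2CCN1C[C@H](COc1cc(C[N:6](C2CCCC2)CCC[CH2:5][Br:2])ccc1)O`

How high is the barrier for N6 to displace Br2 from C5 in this molecule?

The step as drawn: `C1c2cnccc2CCN1C[C@H](COc1cc(C[N:6](C2CCCC2)CCC[CH2:5][Br:2])ccc1)O>>O[C@H](CN1Cc2c(ccnc2)CC1)COc1cccc(c1)C[N+:6]1(C2CCCC2)CCC[CH2:5]1.[Br-:2]`. The drawing shows a displacement of bromide by an amine of the same chain, which closes a ring.

Reading the left side, N6 is a neutral amine nitrogen with three carbon neighbours: the benzylic carbon, a carbon of the cyclopentyl ring and the butyl chain. That chain runs through three methylenes to C5, which carries Br2. On the right, N6 has four carbon neighbours and a formal positive charge, and Br2 is bromide. The new ring in the product has five members, one nitrogen and four carbons.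

Two bonds change: N6-C5 forms and C5-Br2 breaks. Both sit on C5. The hydroxyl group and the fused pyridine ring stand elsewhere in the molecule and carry neither bond.

Geometry comes before any energy, so note the reference lengths. The reactant has a C5-Br2 separation of 1.95 Å at the path's start, and the product has an N6-C5 distance of 1.52 Å at the product end of the path. What lengths do the two bonds have between those pictures? The saddle point shows N6-C5 of length 2.05 Å and C5-Br2 at 2.50 Å at the transition state.

A note on terms: the bond orders are Wiberg's, taken from GFN2-xTB. How far has each bond changed at that saddle point? The calculation gives a bond order of 0.32 for N6-C5 in the transition structure and a bond order of 0.55 for C5-Br2.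

Now the energies. For these notes, energies are gas-phase electronic energy, measured from the minimum on the reactant side, save where noted. Both energies and geometries stem from a neural network potential named OrbMol v2.

Back to the opening question: how high is it? The step has a 24.4 kcal/mol barrier. And where does the step finish? The computed answer is a reaction energy that comes to -3.5 kcal/mol from one end of the path to the other, where the products lie together as an ion pair. The path was traced from one initial conformer. The potential approximates ωB97M-V in def2-TZVPD.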